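The molecule is an amino acid with an aldimine group on the carbon next to the acid group; that carbon also carries the amino group. The product is an imidate ester in which the imine carbon hangs on oxygen, beside an enol carbon-carbon double bond.

`[H]/N=[CH:8]/[CH:2](N)[C:9](O)=[O:5]>>[H]/N=[CH:8]/[O:5]/[C:9](O)=[CH:2]/N`

C8-O5 forms and C2-C8 breaks, and the reacting atoms make a ring of four at the transition state.

The IAO charges on the labelled atoms, at B3LYP-D3(BJ)/def2-SVP, in e, each at the reactant end of the path, at the transition state and at the product end: C8 0.05, 0.13, 0.23; C2 -0.08, 0.03, -0.11; C9 0.52, 0.38, 0.28; O5 -0.43, -0.52, -0.30.

C2 is the carbon that bears the amino group and sits between the imine carbon and the acid carbon. In the calculation, of the three places it is at the transition state that C2 is most positive: by 0.11 e against the reactant end of the path, by 0.14 e against the product end.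

C9 is the acid carbon, bonded to the hydroxyl oxygen, to the carbonyl oxygen O5 and to C2. Here the largest shift toward negative charge among the labelled atoms on the way to the transition state is C9's: 0.14 e.

Bond by bond, the Wiberg order (IAO basis, at B3LYP-D3(BJ)/def2-SVP) at the reactant end of the path, the transition state, the product end: C8-O5 0.01, 0.42, 1.12; C2-C8 0.98, 0.10, 0.02; C2-C9 0.91, 1.13, 1.70; C9-O5 1.80, 1.04, 0.92.

C2-C8 ties the imine carbon to the carbon with the amino group, and C8-O5 is the new link from that imine carbon to the former carbonyl oxygen. According to the computed orders, at the transition state C2-C8, which breaks, has gone through 92% of its change in bond order, the most among the bonds that form or break, and C8-O5, which forms, through 37%, the least.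

The transition state has a single imaginary frequency of 479i cm-1; of the stretching of the two forming and breaking bonds in that mode C8-O5 makes up the largest share, 98%.

The Wiberg orders of an atom's own changing bonds, summed at the reactant end of the path, then at the transition state, then at the product end: C2 (C2-C8 and C2-C9): 1.89, 1.23, 1.72, with its lowest value at the transition state; C9 (C2-C9 and C9-O5): 2.71, 2.17, 2.62, with its lowest value at the transition state.

Lowest at the transition state, by 0.10 or more against both ends, in 84, neither lowest nor highest by that much in 15, highest in 1: that is how the sum of the orders of an atom's changing bonds stands in every 100 labelled carbon and hydrogen atoms, in the steps computed for this set as this one was, that have two or more such bonds and are more positive at the transition state than at either end of the path; C2 is among the 84 with the lowest sum at the transition state.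

For the migration of the imine carbon C8 from carbon to oxygen the calculation gives a barrier in electronic energy above the minimum at the reactant end of the path at ωB97M-V/def2-TZVP//B3LYP-D3(BJ)/def2-SVP in the gas phase that comes to 70.0 kcal/mol.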